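`FC(F)(F)c1cccc(/[CH:6]=[CH:3]\[CH2:5][N:9]=[N+:4]=[N-:8])c1`

What actually has to happen for the azide group in this molecule to move from C5 over to C6?

Start with the bonds that have to be made and broken: N9-C5 breaks, and N8-C6 forms as a new bond. Here is the step as drawn, with the atoms labelled: `FC(F)(F)c1cccc(/[CH:6]=[CH:3]\[CH2:5][N:9]=[N+:4]=[N-:8])c1>>FC(F)(F)c1cccc([C@H:6]([N:8]=[N+:4]=[N-:9])[CH:3]=[CH2:5])c1`.

Read the left side along the chain. C6 carries the benzene ring with its trifluoromethyl group and is double-bonded to C3; C3 is joined to the methylene carbon C5, and C5 holds the azide through N9. The azide runs on from N9 through the central N4, which carries the formal positive charge, to the terminal nitrogen N8, which carries the formal negative charge.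

On the right side the same atoms are connected differently. C6 now holds the azide through N8, and N9 has become the terminal nitrogen. C3-C6 drops to a single bond, C5-C3 rises to a double bond, and C5 is the methylene end of a vinyl group. C6 has become a stereocentre, with one hydrogen, the ring, the azide and C3 around it.

The step drawn here, read from left to right, is a [3,3]-sigmatropic shift of an allylic azide (Winstein rearrangement).

What is left open is how the path runs between these two structures, and two conventions come in here. By bond order is meant the Wiberg bond order in the IAO basis. Unless something else is named, an energy here is an electronic energy at B3LYP-D3(BJ)/def2-SVP in the gas phase and a barrier is counted from the minimum at the reactant end of the path.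

The atoms to watch are N8 and C6 on one side, N9 and C5 on the other. Take their distances here: 3% of the way along the stretch of the path in which the bonds change, the electronic energy at B3LYP-D3(BJ)/def2-SVP in the gas phase lies 9.8 kcal/mol above the minimum at the reactant end of the path; N8-C6 measures 2.69 Å (bond order 0.03), N9-C5 measures 1.54 Å (0.88).

Keep your eye on C6 and on C5 as we go on along the path.

Where does the transition state lie? The transition state lies at 49% of the stretch of the path in which the bonds change. The climb to it is a barrier that comes to 25.7 kcal/mol above the minimum at the reactant end of the path, in electronic energy at B3LYP-D3(BJ)/def2-SVP in the gas phase. Beside that figure the calculation places a barrier that comes to 28.3 kcal/mol above the minimum at the reactant end of the path, in electronic energy at ωB97M-V/def2-TZVP//B3LYP-D3(BJ)/def2-SVP in the gas phase.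

Now compare the two changing bonds with each other. Do N9-C5 and N8-C6 change together or one after the other? Along the path N8-C6 lags behind N9-C5. Put as positions on the path, N9-C5 reaches half of its change at 37% of the stretch of the path in which the bonds change, and N8-C6 reaches half of its change at 61% of that stretch. Along the path the bonds change in one stage.

Return now to N8-C6 and N9-C5: 77% of the way along the stretch of the path in which the bonds change, the electronic energy at B3LYP-D3(BJ)/def2-SVP in the gas phase lies 18.9 kcal/mol above the minimum at the reactant end of the path; N8-C6 measures 1.76 Å (bond order 0.68), N9-C5 measures 2.49 Å (0.10). At 77% of that stretch the path is not yet at its end: the energy there lies 15.6 kcal/mol above the minimum at the product end of the path. The step carries a reaction energy of 3.3 kcal/mol between the minima at the two ends of the path, in electronic energy at B3LYP-D3(BJ)/def2-SVP in the gas phase.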